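`CC[CH:5]=[C:3]=O.COC(C)=[C:6]=[O:1]`

Bonds to make: C5-C6 forms, and C3-O1 forms. Bonds that lose order: C5-C3 drops to a single bond, and C6-O1 drops to a single bond. Reading the drawn structures, C5 in `CC[CH:5]=[C:3]=O` carries the ethyl group and one hydrogen, and C3 is the central ketene carbon with its own oxygen. In `COC(C)=[C:6]=[O:1]`, C6 is the central ketene carbon with O1 on it, and the neighbouring carbon carries a methyl group and a methoxy group. In `CC[C@@H:5]1[C:3](=O)[O:1]/[C:6]1=C(\C)OC`, the atoms C5, C3, O1 and C6 make a four-membered ring. C3 keeps its own oxygen as a carbonyl, and C6 keeps its double bond to the carbon with the methyl and methoxy groups.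

As drawn, from left to right, this step is a [2+2] cycloaddition of two ketenes to a 4-alkylidene beta-lactone (the diketene type).

What I want to pin down for later is how the numbers for this one saddle point depend on the level. How far does each level sit from the level of the geometry? How high is the barrier at each level? And what is the reaction energy at each?

The saddle point and the minima on both sides were optimised at B3LYP-D3(BJ)/def2-SVP. Every other level in these notes is a single point on those geometries. Barriers are counted from the separated molecules; unless something else is named they are given in electronic energy, in the gas phase, at B3LYP-D3(BJ)/def2-SVP.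

Shifts first, barriers after. I go through the levels name by name, opening with the one that has the small Pople basis set: in electronic energy in the gas phase, the change from B3LYP-D3(BJ)/def2-SVP to B3LYP/6-31G(d)//B3LYP-D3(BJ)/def2-SVP raises the barrier, counted from the separated molecules, by 5.8 kcal/mol (this shift includes the effect of dropping the dispersion correction). The dispersion term gets its own line in my notes: at B3LYP-D3(BJ)/def2-SVP, in electronic energy, the D3(BJ) dispersion term lowers the barrier, counted from the separated molecules, by 6.7 kcal/mol. Next on my list, in electronic energy in the gas phase, the change from B3LYP-D3(BJ)/def2-SVP to M06-2X/6-311+G(d,p)//B3LYP-D3(BJ)/def2-SVP raises the barrier, counted from the separated molecules, by 1.3 kcal/mol. Keeping that basis set, in electronic energy in the gas phase, the change from B3LYP-D3(BJ)/def2-SVP to ωB97X-D/6-311+G(d,p)//B3LYP-D3(BJ)/def2-SVP raises the barrier, counted from the separated molecules, by 2.3 kcal/mol. Last on my list, in electronic energy in the gas phase, the change from B3LYP-D3(BJ)/def2-SVP to ωB97M-V/def2-TZVP//B3LYP-D3(BJ)/def2-SVP raises the barrier, counted from the separated molecules, by 2.5 kcal/mol.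

Now the barriers themselves, in that same order. The calculation opens with a barrier in electronic energy above the separated molecules at B3LYP/6-31G(d)//B3LYP-D3(BJ)/def2-SVP in the gas phase that comes to 15.5 kcal/mol. The next line of my notes holds a barrier in electronic energy above the separated molecules at B3LYP/def2-SVP//B3LYP-D3(BJ)/def2-SVP in the gas phase that comes to 16.3 kcal/mol. The level of the geometry itself carries a barrier in electronic energy above the separated molecules at B3LYP-D3(BJ)/def2-SVP in the gas phase that comes to 9.6 kcal/mol. Then comes a barrier in electronic energy above the separated molecules at M06-2X/6-311+G(d,p)//B3LYP-D3(BJ)/def2-SVP in the gas phase that comes to 10.9 kcal/mol. Beside it I write down a barrier in electronic energy above the separated molecules at ωB97X-D/6-311+G(d,p)//B3LYP-D3(BJ)/def2-SVP in the gas phase that comes to 11.9 kcal/mol. The list closes with a barrier in electronic energy above the separated molecules at ωB97M-V/def2-TZVP//B3LYP-D3(BJ)/def2-SVP in the gas phase that comes to 12.1 kcal/mol.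

Last question: what separates the four-membered ring from the two ketenes on the energy scale? Same order again. The computed values start with a reaction energy of -36.7 kcal/mol in electronic energy between the separate, relaxed molecules of the two sides at B3LYP/6-31G(d)//B3LYP-D3(BJ)/def2-SVP in the gas phase. Then I note a reaction energy of -35.7 kcal/mol in electronic energy between the separate, relaxed molecules of the two sides at B3LYP/def2-SVP//B3LYP-D3(BJ)/def2-SVP in the gas phase. The geometry's own level has a reaction energy of -41.4 kcal/mol in electronic energy between the separate, relaxed molecules of the two sides at B3LYP-D3(BJ)/def2-SVP in the gas phase. Next stands a reaction energy of -40.3 kcal/mol in electronic energy between the separate, relaxed molecules of the two sides at M06-2X/6-311+G(d,p)//B3LYP-D3(BJ)/def2-SVP in the gas phase. After that comes a reaction energy of -40.9 kcal/mol in electronic energy between the separate, relaxed molecules of the two sides at ωB97X-D/6-311+G(d,p)//B3LYP-D3(BJ)/def2-SVP in the gas phase. My final entry is a reaction energy of -41.7 kcal/mol in electronic energy between the separate, relaxed molecules of the two sides at ωB97M-V/def2-TZVP//B3LYP-D3(BJ)/def2-SVP in the gas phase.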